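`CS(=O)(=O)[N:2]=[N+:4]=[N-:8].CO/[CH:9]=[CH:6]/[N+](=O)[O-]`

Look at the ring of five atoms in which the bonds change: N2, N4 and N8 of the azide, C6 and C9 of the alkene, in `CS(=O)(=O)[N:2]=[N+:4]=[N-:8].CO/[CH:9]=[CH:6]/[N+](=O)[O-]>>CO[C@H:9]1[N:8]=[N:4][N:2](S(C)(=O)=O)[C@@H:6]1[N+](=O)[O-]`. The step drawn here, read from left to right, is a 1,3-dipolar cycloaddition of an azide to an alkene.

What do you see in the drawing? N2 carries the sulfonyl group, C6 carries the nitro group and C9 carries the methoxy group. Two new bonds form, N2-C6 and N8-C9, and a five-membered ring closes. C6-C9 drops to a single bond, and N2-N4 drops to a single bond. All of this passes over one saddle point. How high is it? Which kind of energy do you quote it in? From where do you count it?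

We need a convention. Unless something else is named, barriers are counted from the separated molecules and given in electronic energy, in the gas phase, at ωB97M-V/def2-TZVP//B3LYP-D3(BJ)/def2-SVP. On that footing the calculation gives a 26.5 kcal/mol barrier at ωB97M-V/def2-TZVP//B3LYP-D3(BJ)/def2-SVP in the gas phase, in electronic energy, above the separated molecules.

What happens when you leave the bare electronic energy and walk through the other kinds? The first stop is a 27.3 kcal/mol barrier at ωB97M-V/def2-TZVP//B3LYP-D3(BJ)/def2-SVP in the gas phase, in electronic energy with zero-point energy, above the separated molecules. Next comes a 26.7 kcal/mol barrier at ωB97M-V/def2-TZVP//B3LYP-D3(BJ)/def2-SVP in the gas phase, in enthalpy, above the separated molecules. Free energy is the next stop, and here you meet a 41.2 kcal/mol barrier at ωB97M-V/def2-TZVP//B3LYP-D3(BJ)/def2-SVP in the gas phase, in free energy (harmonic, 1 atm), above the separated molecules. Change the treatment of the low modes, and you read a 41.5 kcal/mol barrier at ωB97M-V/def2-TZVP//B3LYP-D3(BJ)/def2-SVP in the gas phase, in free energy (low modes after Grimme, 1 atm), above the separated molecules.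

One more choice remains. The standard state of a free energy for dissolved molecules is the fixed reference concentration at which every species is counted. Take that reference and the harmonic count stands at a 39.3 kcal/mol barrier at ωB97M-V/def2-TZVP//B3LYP-D3(BJ)/def2-SVP in the gas phase, in free energy (harmonic, 1 M), above the separated molecules. With the Grimme treatment, the same reference brings a 39.6 kcal/mol barrier at ωB97M-V/def2-TZVP//B3LYP-D3(BJ)/def2-SVP in the gas phase, in free energy (low modes after Grimme, 1 M), above the separated molecules.

Now the other question: where does the count start? So far every barrier has stood on the separated molecules. Two partners that meet can settle into a complex, and that complex is the minimum at the reactant end of the path. Start from it and the calculation puts the same saddle point at a 34.6 kcal/mol barrier at ωB97M-V/def2-TZVP//B3LYP-D3(BJ)/def2-SVP in the gas phase, in electronic energy, above the complex of the two partners. Ask for the free energy at the molar reference and you find a 37.1 kcal/mol barrier at ωB97M-V/def2-TZVP//B3LYP-D3(BJ)/def2-SVP in the gas phase, in free energy (harmonic, 1 M), above the complex of the two partners.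

Where does the step lead? It ends at the ring `CO[C@H]1N=NN(S(C)(=O)=O)[C@@H]1[N+](=O)[O-]`. The step has a -16.3 kcal/mol reaction energy at ωB97M-V/def2-TZVP//B3LYP-D3(BJ)/def2-SVP in the gas phase, in electronic energy, between the minima at the two ends of the path. It also has a -7.8 kcal/mol reaction energy at B3LYP-D3(BJ)/def2-SVP in the gas phase, in electronic energy, between the minima at the two ends of the path.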